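What can I read from the structures of this step, and what should I allow for on its barrier?

Start with the drawing and the groups on the reacting atoms: `[BH3-:6][NH3+:8].C[C:3](C)=[N:2]c1cccnc1>>[BH2:6][NH2:8].C[CH:3](C)[NH:2]c1cccnc1`. As drawn, from left to right, this step is a transfer of two hydrogens from an amine borane to an imine.

In the amine borane, B6 carries H6 and two further hydrogens, and N8 carries H8 and two further hydrogens. B6 and N8 are joined by a single bond, with a formal minus charge on B6 and a formal plus charge on N8. The imine has a double bond between C3 and N2. C3 bears two methyl groups. N2 bears a pyridine ring, attached through a ring carbon one atom removed from the ring nitrogen.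

Now take the two hydrogens in turn. H6 passes from boron to carbon: B6-H6 breaks and H6-C3 forms. H8 passes from one nitrogen to the other: H8-N8 breaks and H8-N2 forms. C3-N2 drops to a single bond. In the products, C3 bears the former H6 beside its methyl groups, N2 bears the former H8 beside the ring, and B6 and N8 stand without formal charges.

Electronic energies in the gas phase, barriers from the separated molecules; both levels on geometries from B3LYP-D3(BJ)/def2-SVP. From M06-2X/def2-TZVP to ωB97M-V/def2-TZVP this step's barrier goes from 11.0 kcal/mol to 12.5 kcal/mol: by +1.5 kcal/mol. Among the 73 steps of its class computed alike the median move is +1.6 kcal/mol; between +1.0 kcal/mol and +2.2 kcal/mol lie eight of ten: this step lies inside that span. The barrier at ωB97M-V/def2-TZVP of a next step computed alike is estimated by its barrier at M06-2X/def2-TZVP with the class's median added, give or take 0.6 kcal/mol: of the steps counted, eight of ten or more bear that out. This step's own barriers, 11.0 kcal/mol at M06-2X/def2-TZVP and 12.5 kcal/mol at ωB97M-V/def2-TZVP, differ by 1.5 kcal/mol; the class's median added gives a sum of 12.6 kcal/mol, 0.1 kcal/mol away: within the allowance. This step is itself among the 73 steps counted.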